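What has to be known before a number can mean anything? Start with the drawing. In `CC(C)(C)OC(=O)[CH2:9][C:8](=O)[CH:5]=[N+:1]=[N-:6]`, C5 carries one hydrogen and the diazo group, with N1 bonded to it and N6 at the end. C5 is joined to C8, the ketone carbon. C8 also holds C9, a methylene carbon, and C9 carries the tert-butyl ester group. The products, `CC(C)(C)OC(=O)[CH2:9][CH:5]=[C:8]=O` and `[N:1]#[N:6]`, demand several changes. C5-N1 breaks, and N1 and N6 leave as dinitrogen, with N1-N6 rising to a triple bond. C9-C8 breaks and a new bond C9-C5 forms, so the methylene carbon moves across to its neighbour. C8-C5 rises to a double bond, and the ketene unit is complete.

How high is the saddle point between these two sides? A sceptic first asks what the word barrier refers to: which kind of energy, counted from where? For the start of this account, barriers are counted from the reactant at its lowest located minimum; unless something else is named they are given in electronic energy, in the gas phase, at ωB97M-V/def2-TZVP//B3LYP-D3(BJ)/def2-SVP. The saddle point of this step carries a barrier of 34.3 kcal/mol in electronic energy above the reactant at its lowest located minimum at ωB97M-V/def2-TZVP//B3LYP-D3(BJ)/def2-SVP in the gas phase.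

Does that number survive once the molecule is allowed to vibrate? Zero-point energy is the vibrational energy that a molecule keeps even in its lowest vibrational state. With that term included, the calculation has a barrier of 30.4 kcal/mol in electronic energy with zero-point energy above the reactant at its lowest located minimum at ωB97M-V/def2-TZVP//B3LYP-D3(BJ)/def2-SVP in the gas phase. Seen as a shift, going from electronic energy to electronic energy with zero-point energy at B3LYP-D3(BJ)/def2-SVP in the gas phase lowers the barrier, counted from the reactant at its lowest located minimum, by 3.9 kcal/mol.

What does enthalpy make of the same saddle point? The answer is a barrier of 31.3 kcal/mol in enthalpy above the reactant at its lowest located minimum at ωB97M-V/def2-TZVP//B3LYP-D3(BJ)/def2-SVP in the gas phase. As a shift, going from electronic energy to enthalpy at B3LYP-D3(BJ)/def2-SVP in the gas phase lowers the barrier, counted from the reactant at its lowest located minimum, by 3.1 kcal/mol.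

And free energy, the kind usually wanted for a rate? The harmonic treatment yields a barrier of 29.1 kcal/mol in free energy (harmonic, 1 atm) above the reactant at its lowest located minimum at ωB97M-V/def2-TZVP//B3LYP-D3(BJ)/def2-SVP in the gas phase. Here too the shift can be stated: going from electronic energy to free energy (harmonic, 1 atm) at B3LYP-D3(BJ)/def2-SVP in the gas phase lowers the barrier, counted from the reactant at its lowest located minimum, by 5.2 kcal/mol.

Does the treatment of the low modes matter? The computed value with the Grimme treatment is a barrier of 29.6 kcal/mol in free energy (low modes after Grimme, 1 atm) above the reactant at its lowest located minimum at ωB97M-V/def2-TZVP//B3LYP-D3(BJ)/def2-SVP in the gas phase.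

One choice remains to be questioned, the standard state. With the harmonic treatment, the step has a barrier of 29.1 kcal/mol in free energy (harmonic, 1 M) above the reactant at its lowest located minimum at ωB97M-V/def2-TZVP//B3LYP-D3(BJ)/def2-SVP in the gas phase. With the Grimme treatment, it has a barrier of 29.6 kcal/mol in free energy (low modes after Grimme, 1 M) above the reactant at its lowest located minimum at ωB97M-V/def2-TZVP//B3LYP-D3(BJ)/def2-SVP in the gas phase.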